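Let us start with what the forecaster could see, and what not. It saw the drawn structures, the list of bonds that change, and the method to be used. It saw no energy, no distance and no bond order from the calculation. You are in the same position for the next few minutes.

What do the drawings show? The whole change reads `FC(F)(F)[C:1]([CH:9]=[CH2:7])=[O:3].C1C[CH:6]=[CH:8]1>>FC(F)(F)[C:1]1=[CH:9][CH2:7][C@@H:8]2CC[C@@H:6]2[O:3]1`. To fix the names, partner A is `[CH2:7]=[CH:9][C:1](=[O:3])C(F)(F)F`, which bears C1, O3, C7 and C9, and partner B is `[CH:6]1=[CH:8]CC1`, which bears C6 and C8. In partner A the carbonyl carbon C1 bears the trifluoromethyl group, the oxygen O3 and the vinyl group made of C9 and C7. Partner B is a ring of four carbons with one double bond. Two bonds form: C7-C8 is a new bond, and O3-C6 is a new bond as well. In the drawings C9-C1 rises to a double bond. C7-C9 drops to a single bond, and the same holds for C1-O3 and for C8-C6. The product has a ring of six atoms, with O3 among them, joined to the four-membered ring along the bond between C6 and C8.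

Now the forecast. The forecaster reasoned that the trifluoromethyl group would pull electron density out of partner A and make it a good acceptor. It thought that the double bond of the small ring would be a willing donor. From that pairing it expected an accessible barrier. What about the two new bonds? The forecaster argued that the main orbital overlap should run between C7 and the alkene, so that C7-C8 should be the more advanced contact at the saddle point. It expected O3-C6 to be the longer contact, since oxygen was thought to be the less polarizable end and to carry the negative charge that would build up. And where along the path should the saddle point sit? The forecaster judged that an exothermic ring closure and a moderately advanced carbon-carbon bond would place it midway.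

On to the calculation, geometry before energy. The reacting atoms form a ring of six atoms at the saddle point, in the exo shape, and the path runs in one stage. The optimised saddle point carries a single imaginary frequency of 442i cm-1. How close have C7 and C8 come? The optimised structure has C7-C8 at 2.10 Å at the transition state. The forecast of 2.12 Å for C7-C8 is 0.02 Å longer than the calculated value and counts as a hit. And the contact at oxygen? There you find O3-C6 at 2.22 Å. For this second distance, the forecast of 2.50 Å for O3-C6 is 0.28 Å longer than the calculated value.

Distances tell you where the atoms stand; bond orders tell you how much bonding is there. A word on terms: by bond order is meant the Wiberg bond order in the IAO basis, by charge the IAO charge, at B3LYP-D3(BJ)/def2-SVP. Setting the two new bonds side by side, the bond order of C7-C8 at the transition state, 0.42, is larger than that of O3-C6, 0.24. Electron density also moves between the two molecules: partner A has taken up 0.20 e of charge at the transition state.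

How high is the climb? You need a convention for energies: the level is ωB97M-V/def2-TZVP//B3LYP-D3(BJ)/def2-SVP in the gas phase and the energies are given in electronic energy, unless something else is named; a barrier is counted from the separated molecules. The reaction energy comes out as a -39.5 kcal/mol reaction energy in electronic energy between the separate, relaxed molecules of the two sides at ωB97M-V/def2-TZVP//B3LYP-D3(BJ)/def2-SVP in the gas phase. For the climb itself the computed result is a 16.5 kcal/mol barrier in electronic energy above the separated molecules at ωB97M-V/def2-TZVP//B3LYP-D3(BJ)/def2-SVP in the gas phase. Against that number, the blind forecast of 22.0 kcal/mol for the barrier in electronic energy above the separated molecules at ωB97M-V/def2-TZVP//B3LYP-D3(BJ)/def2-SVP in the gas phase lies 5.5 kcal/mol over the calculated value.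

One question is left: how far along does the saddle point sit? Measured against the product, C7-C8 has covered 42% of the way to its product bond order at the transition state, and O3-C6 has covered 25% of the way to its product bond order. As a single figure, on average the two forming bonds stand at 34% of their change in bond order. As for the position on the path, the blind forecast that the transition state would be central does not hold: the transition state is early.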